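`O=[C:2]1[CH:3]=[C:4](C(F)(F)F)[C@@H:7]1c1ccoc1`

Two groups sit on adjacent ring carbons of the reactant, a trifluoromethyl group on C4 and a furan ring on C7, and the reaction as drawn is `O=[C:2]1[CH:3]=[C:4](C(F)(F)F)[C@@H:7]1c1ccoc1>>O=[C:2]=[CH:3]/[C:4](C(F)(F)F)=[CH:7]/c1ccoc1`. The reactant is a cyclobutenone, a four-membered ring of C2, C3, C4 and C7. C2 is the carbonyl carbon, C3 carries one hydrogen and is joined to C4 by the ring double bond, and C7 carries one hydrogen besides the furan ring. C7 is bonded to both C2 and C4, and it is the one stereocentre of the drawing. The furan ring is attached through a carbon that has no bond to the furan oxygen.

What does the right side of the drawing require? The product has no ring of these atoms: it is an open chain running from the oxygen through C2, C3 and C4 to C7, with the furan ring at its end. C2 has two double bonds there, one to the oxygen and one to C3. The chain end at C2 is a ketene. One of the four ring bonds is absent from the product, and that is the link between C2 and C7. So C2-C7 breaks. C2-C3 rises to a double bond, C4-C7 rises to a double bond, and C3-C4 drops to a single bond. C4 stays doubly bonded, now to C7 in place of C3. The trifluoromethyl group stays on C4 and the furan ring on C7, so these two groups stand at the two ends of the new alkene. C7 is no stereocentre in the product. How high is the saddle point that joins these two structures?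

Energies are electronic, at B3LYP-D3(BJ)/def2-SVP; the barrier is counted from the minimum at the reactant end of the path; each number in a solvent rests on single points at the gas-phase geometries and is set against the gas phase; 0.5 kcal/mol or less counts as about the same. The calculation finds for this ring opening a barrier of 19.6 kcal/mol in the gas phase. In acetonitrile the conductor-like model raises the barrier by 0.9 kcal/mol and SMD raises it by 1.3 kcal/mol. In toluene the conductor-like model raises the barrier by 0.5 kcal/mol and SMD raises it by 0.9 kcal/mol: the first counts as about the same as in the gas phase. Acetonitrile and toluene leave the barrier about where the other does, 0.4 kcal/mol apart, both in the conductor-like model. The charges are IAO charges. The labelled atoms are C2, the carbonyl carbon; C3, the ring carbon bearing one hydrogen; C4, which bears the trifluoromethyl group; and C7, which bears the furan ring; at them C2-C7 breaks, C2-C3 and C4-C7 each rise to a double bond, and C3-C4 drops to a single bond. At the transition state the labelled atoms bear 0.12 e more charge, signs aside, than at the reactant end of the path. Of every 100 steps computed alike whose labelled atoms bear over 0.10 e more charge, signs aside, at the transition state, acetonitrile in the conductor-like model lowers the barrier in 64, leaves it about the same in 20 and raises it in 16: this step is one of the 16 with the higher barrier; in SMD acetonitrile raises this step's barrier.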